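`C/[N+:9]([O-:1])=[CH:3]/c1ccccc1Cl.C1CC1[C:4]#[CH:7]`

Two bonds have to be made here, C3-C7 and O1-C4, and no bond has to be broken outright, in this reaction: `C/[N+:9]([O-:1])=[CH:3]/c1ccccc1Cl.C1CC1[C:4]#[CH:7]>>C[N:9]1[O:1][C:4](C2CC2)=[CH:7][C@@H:3]1c1ccccc1Cl`. As drawn, from left to right, this step is a 1,3-dipolar cycloaddition of a nitrone to an alkyne. Now read the drawing with me, atom by atom. In the nitrone, N9 carries a methyl group and the formal positive charge, O1 carries the formal negative charge, and C3, doubly bonded to N9, carries one hydrogen and the chlorophenyl ring. In the alkyne, C4 bears the cyclopropyl group and C7 bears the terminal hydrogen. Now pair the ends as the drawing does: O1 goes to C4, and C3 goes to C7. You get a five-membered ring in the product, made of N9, O1, C4, C7 and C3. Check what else the drawing asks of you. C3-N9 drops to a single bond, and C7-C4 drops to a double bond. The formal charges on N9 and O1 are gone in the product, the methyl group stays on N9, the cyclopropyl group stays on C4, and C3 is drawn as a stereocentre.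

So you have the structures; now you want numbers. For everything that comes next, here the level is B3LYP-D3(BJ)/def2-SVP in the gas phase, energies are told in electronic energy and a barrier is measured from the complex of the two partners, save where something else is named. As for the bonds, the charges are IAO charges and the bond orders are of Wiberg's kind, in the IAO basis.

Let us walk along the path from the reactant end. Keep your eye on the pair C3 and C7 and on the pair O1 and C4. The point at 4% of the stretch of the path in which the bonds change has an electronic energy at B3LYP-D3(BJ)/def2-SVP in the gas phase of 11.1 kcal/mol above the complex of the two partners, with 2.60 Å for C3-C7 (bond order 0.06), 2.50 Å for O1-C4 (0.06).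

Where does the transition state lie? The transition state comes at 40% of the stretch of the path in which the bonds change. And how far have the two forming bonds changed there? At the transition state the two forming bonds stand, on average, at 32% of their change in bond order; under 40% counts as early and over 60% as late, so it is early; the per cent of the stretch measures something else, the place on the way. How high does it stand? The calculation gives a 20.1 kcal/mol barrier in electronic energy above the complex of the two partners at B3LYP-D3(BJ)/def2-SVP in the gas phase. Right beside it stands a 21.9 kcal/mol barrier in electronic energy above the complex of the two partners at ωB97M-V/def2-TZVP//B3LYP-D3(BJ)/def2-SVP in the gas phase.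

Now go on along the path and look at the same two pairs of atoms, C3 with C7 and O1 with C4. The point at 49% of the stretch of the path in which the bonds change has an electronic energy at B3LYP-D3(BJ)/def2-SVP in the gas phase of 18.9 kcal/mol above the complex of the two partners, with 2.05 Å for C3-C7 (bond order 0.48), 2.04 Å for O1-C4 (0.41). The path goes on beyond the point at 49% of that stretch: the energy there is still 54.7 kcal/mol above the minimum at the product end of the path. The step as a whole has a -35.8 kcal/mol reaction energy in electronic energy between the minima at the two ends of the path at B3LYP-D3(BJ)/def2-SVP in the gas phase.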